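The bonds to be broken in `CO[C@@H]1[C@@H](C)[C@@H:2]2[CH:7]=[CH:4][C@H:8]1[N:6]=[N:9]2>>CO[C@@H]1[C@@H](C)[CH:2]=[CH:7][CH:4]=[CH:8]1.[N:9]#[N:6]` are C2-N9 and N6-C8. As drawn, from left to right, this step is a retro-Diels-Alder loss of dinitrogen from the bridged adduct of an azine and an alkene or allene. Both bonds run from the nitrogen bridge to the ring carbons C2 and C8, and the two nitrogen atoms leave as dinitrogen. Every other change lies among bonds already present: C2-C7 rises to a double bond, C8-C4 rises to a double bond, C4-C7 drops to a single bond, and N9-N6 rises to a triple bond. The methyl group stands on the ring carbon next to C2, the methoxy group on the ring carbon next to C8, and both groups stay on the six-carbon ring of the product. How high is the saddle point that separates this reactant from its products? What becomes of that height when the bare electronic energy gives way to other kinds of energy, and what does the choice of standard state do to it? How far down do the products lie?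

The setting, unless another is named: electronic energy, ωB97M-V/def2-TZVP//B3LYP-D3(BJ)/def2-SVP, the gas phase, with a barrier measured from the reactant at its lowest located minimum. On that basis the loss of dinitrogen faces a barrier that comes to 9.8 kcal/mol above the reactant at its lowest located minimum, in electronic energy at ωB97M-V/def2-TZVP//B3LYP-D3(BJ)/def2-SVP in the gas phase. The first correction to the bare electronic energy is zero-point energy. With it, the step has a barrier that comes to 8.0 kcal/mol above the reactant at its lowest located minimum, in electronic energy with zero-point energy at ωB97M-V/def2-TZVP//B3LYP-D3(BJ)/def2-SVP in the gas phase. Seen as a shift, at B3LYP-D3(BJ)/def2-SVP in the gas phase, electronic energy with zero-point energy in place of electronic energy lowers the barrier, counted from the reactant at its lowest located minimum, by 1.8 kcal/mol. Enthalpy comes next among the kinds of energy, and the step then carries a barrier that comes to 8.2 kcal/mol above the reactant at its lowest located minimum, in enthalpy at ωB97M-V/def2-TZVP//B3LYP-D3(BJ)/def2-SVP in the gas phase. In the same terms, at B3LYP-D3(BJ)/def2-SVP in the gas phase, enthalpy in place of electronic energy lowers the barrier, counted from the reactant at its lowest located minimum, by 1.6 kcal/mol. Free energy, in its harmonic treatment, gives the step a barrier that comes to 7.7 kcal/mol above the reactant at its lowest located minimum, in free energy (harmonic, 1 atm) at ωB97M-V/def2-TZVP//B3LYP-D3(BJ)/def2-SVP in the gas phase. As a shift, at B3LYP-D3(BJ)/def2-SVP in the gas phase, free energy (harmonic, 1 atm) in place of electronic energy lowers the barrier, counted from the reactant at its lowest located minimum, by 2.1 kcal/mol.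

The treatment of low modes after Grimme gives each vibration an entropy between that of a harmonic oscillator and that of a free rotor, the softer the vibration, the closer to the rotor, and it keeps zero-point energy and enthalpy harmonic. Treated in this way, the free energy gives the step a barrier that comes to 7.8 kcal/mol above the reactant at its lowest located minimum, in free energy (low modes after Grimme, 1 atm) at ωB97M-V/def2-TZVP//B3LYP-D3(BJ)/def2-SVP in the gas phase. Counted as a shift, at B3LYP-D3(BJ)/def2-SVP in the gas phase, free energy (low modes after Grimme, 1 atm) in place of electronic energy lowers the barrier, counted from the reactant at its lowest located minimum, by 2.0 kcal/mol. The standard state is the last thing to vary here. For the harmonic treatment, the change of standard state gives a barrier that comes to 7.7 kcal/mol above the reactant at its lowest located minimum, in free energy (harmonic, 1 M) at ωB97M-V/def2-TZVP//B3LYP-D3(BJ)/def2-SVP in the gas phase. For the treatment after Grimme, it gives a barrier that comes to 7.8 kcal/mol above the reactant at its lowest located minimum, in free energy (low modes after Grimme, 1 M) at ωB97M-V/def2-TZVP//B3LYP-D3(BJ)/def2-SVP in the gas phase.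

The step shows a -38.8 kcal/mol reaction energy between the minima at the two ends of the path, in electronic energy at ωB97M-V/def2-TZVP//B3LYP-D3(BJ)/def2-SVP in the gas phase. The path has a -36.3 kcal/mol reaction energy between the minima at the two ends of the path, in electronic energy at B3LYP-D3(BJ)/def2-SVP in the gas phase.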